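`C[C:3](C)=[O+:7][CH2:6][C@@H:8](C(F)(F)F)[CH:5]=[CH2:1]`

Let us start at the whiteboard with a ring of six atoms: C3, O7, C6, C8, C5 and C1. We write the step out in full: `C[C:3](C)=[O+:7][CH2:6][C@@H:8](C(F)(F)F)[CH:5]=[CH2:1]>>C[C:3](C)([CH2:1]/[CH:5]=[CH:8]/C(F)(F)F)[O+:7]=[CH2:6]`. On the left, C3 carries two methyl groups and a double bond to the positively charged O7, while C8 carries the trifluoromethyl group and the vinyl group ending in C1. Reading across the arrow, C3-C1 forms and C6-C8 breaks. C3-O7 drops to a single bond, and O7-C6 rises to a double bond. C5-C1 drops to a single bond, and C8-C5 rises to a double bond. The step drawn here, read from left to right, is a gas-phase 2-oxonia-Cope rearrangement of an isolated homoallyl oxocarbenium ion. In the calculation, the saddle point has a chair shape.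

How high is the barrier of this step? And when we say "the barrier", which kind of energy do we mean, and from where do we count?

We fix the convention now: what follows is electronic energy at ωB97M-V/def2-TZVP on geometries from B3LYP-D3(BJ)/def2-SVP in the gas phase wherever nothing else is named, with each barrier counted from the reactant at its lowest located minimum. On that footing, the step has a barrier in electronic energy above the reactant at its lowest located minimum at ωB97M-V/def2-TZVP//B3LYP-D3(BJ)/def2-SVP in the gas phase that comes to 17.7 kcal/mol.

Now we walk through the kinds of energy. Our first stop is zero-point energy, where the step has a barrier in electronic energy with zero-point energy above the reactant at its lowest located minimum at ωB97M-V/def2-TZVP//B3LYP-D3(BJ)/def2-SVP in the gas phase that comes to 18.5 kcal/mol. As a shift, going from electronic energy to electronic energy with zero-point energy at B3LYP-D3(BJ)/def2-SVP in the gas phase moves the barrier, counted from the reactant at its lowest located minimum, by 0.8 kcal/mol, which counts as about the same.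

Enthalpy comes next, and here we write a barrier in enthalpy above the reactant at its lowest located minimum at ωB97M-V/def2-TZVP//B3LYP-D3(BJ)/def2-SVP in the gas phase that comes to 17.4 kcal/mol. Put as a shift, going from electronic energy to enthalpy at B3LYP-D3(BJ)/def2-SVP in the gas phase moves the barrier, counted from the reactant at its lowest located minimum, by 0.3 kcal/mol, which counts as about the same.

Then comes free energy, and the step has a barrier in free energy (harmonic, 1 atm) above the reactant at its lowest located minimum at ωB97M-V/def2-TZVP//B3LYP-D3(BJ)/def2-SVP in the gas phase that comes to 20.5 kcal/mol. Seen as a shift, going from electronic energy to free energy (harmonic, 1 atm) at B3LYP-D3(BJ)/def2-SVP in the gas phase raises the barrier, counted from the reactant at its lowest located minimum, by 2.8 kcal/mol.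

What about the treatment of the low modes? Here we write a barrier in free energy (low modes after Grimme, 1 atm) above the reactant at its lowest located minimum at ωB97M-V/def2-TZVP//B3LYP-D3(BJ)/def2-SVP in the gas phase that comes to 20.0 kcal/mol. Counted as a shift, going from electronic energy to free energy (low modes after Grimme, 1 atm) at B3LYP-D3(BJ)/def2-SVP in the gas phase raises the barrier, counted from the reactant at its lowest located minimum, by 2.3 kcal/mol.

That leaves the standard state. The standard state of a dissolved species is the reference concentration at which its free energy is quoted. With that reference, the step has a barrier in free energy (harmonic, 1 M) above the reactant at its lowest located minimum at ωB97M-V/def2-TZVP//B3LYP-D3(BJ)/def2-SVP in the gas phase that comes to 20.5 kcal/mol. With the low modes after Grimme, we write a barrier in free energy (low modes after Grimme, 1 M) above the reactant at its lowest located minimum at ωB97M-V/def2-TZVP//B3LYP-D3(BJ)/def2-SVP in the gas phase that comes to 20.0 kcal/mol.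

Where does the count begin? So far every barrier starts from the reactant at its lowest located minimum. The minimum at the reactant end of the path is a starting point of its own, and from there the step has a barrier in electronic energy above the minimum at the reactant end of the path at ωB97M-V/def2-TZVP//B3LYP-D3(BJ)/def2-SVP in the gas phase that comes to 15.9 kcal/mol.

Where does the step lead? The step has a reaction energy of 15.1 kcal/mol in electronic energy between the minima at the two ends of the path at ωB97M-V/def2-TZVP//B3LYP-D3(BJ)/def2-SVP in the gas phase. We also find a reaction energy of 13.8 kcal/mol in electronic energy between the minima at the two ends of the path at B3LYP-D3(BJ)/def2-SVP in the gas phase.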